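Which bonds change in the step `C[C:6](=[O:4])[CH:7]=[C:5]=[O:9].C[Si](C)(C)[C:3]#[CH:8]>>C[Si](C)(C)[c:3]1[c:5](=[O:9])[cH:7][c:6](C)[o:4][cH:8]1`, and what barrier does the calculation give for it?

The ketene `C[C:6](=[O:4])[CH:7]=[C:5]=[O:9]` carries an acetyl group on C7: C6 bears a methyl group and the carbonyl oxygen O4, while C7, with its one hydrogen, links C6 to the ketene carbon C5, which bears O9. The alkyne `C[Si](C)(C)[C:3]#[CH:8]` has a trimethylsilyl group on C3 and a hydrogen on C8. As drawn, from left to right, this step is a [4+2] cycloaddition of an alpha-oxoketene with an alkyne to a 4H-pyran-4-one.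

The product holds every atom of both reactants, and no bond breaks. Two bonds form. O4-C8 joins the acetyl oxygen to the alkyne carbon that bears the hydrogen, and C5-C3 joins the ketene carbon to the alkyne carbon that bears the trimethylsilyl group. O4 thus goes from the end of a carbonyl group to a place between two carbons. O4-C6, a double bond in the ketene, drops to a single bond. C7-C5 drops to a single bond as well. C6-C7, a single bond in the ketene, rises to a double bond. C8-C3, a triple bond in the alkyne, is a double bond in the product.

The product `C[c:6]1[cH:7][c:5](=[O:9])[c:3]([Si](C)(C)C)[cH:8][o:4]1` has a new six-membered ring of C3, C5, C7, C6, O4 and C8, with O4 as its one ring oxygen. In this ring C5 is a carbonyl carbon bearing O9, C6 keeps its methyl group, C3 keeps the trimethylsilyl group, and C7 and C8 each keep their hydrogen.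

Both barriers are electronic energies in the gas phase, counted from the separated molecules, on geometries from B3LYP-D3(BJ)/def2-SVP. -0.6 kcal/mol: by so much this step's barrier moves from M06-2X/def2-TZVP, 20.6 kcal/mol, to ωB97M-V/def2-TZVP, 20.0 kcal/mol. Among the 47 steps of its class computed alike the median move is -0.8 kcal/mol; between -1.6 kcal/mol and -0.2 kcal/mol lie eight of ten: this step lies inside that span. A next step of this class computed alike: its barrier at M06-2X/def2-TZVP plus the class's median, give or take 0.8 kcal/mol, is what to expect at ωB97M-V/def2-TZVP: it held in eight of ten or more of these steps. On this step itself 20.6 kcal/mol with the median added gives 19.8 kcal/mol, 0.2 kcal/mol from the 20.0 kcal/mol at ωB97M-V/def2-TZVP: within that allowance.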